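The forecaster pictured one motion on seeing `C[C:5](CC1CC1)([CH3:2])[N+:6](C)(C)[O-:7]>>C[C:5](CC1CC1)=[CH2:2].C[N:6](C)[OH:7]`: the oxide oxygen O7 would reach over to H2 on C2, and C5-N6 would let go in the same motion. The step drawn here, read from left to right, is a Cope elimination.

Read the drawing before anything else. C5 carries a methyl group, a cyclopropylmethyl group, C2 and N6. C2 is a methyl carbon holding H2. N6 bears two methyl groups and O7, with a formal plus charge on the nitrogen and a formal minus charge on the oxygen. As drawn, H2-O7 forms, H2-C2 and C5-N6 break, and C2-C5 rises to a double bond. The products are `C=C(C)CC1CC1` and `CN(C)O`.

The forecaster reasoned that no new charges would appear, and that the charged nitrogen-oxygen pair would be neutralised as the proton arrived. The forecaster expected that to keep the barrier down. The forecaster reasoned that C5 would flatten toward a trigonal alkene carbon as it lost N6, and that this flattening would help the bond go. The forecaster judged that an alkene with two substituents on C5 would be stabler than a terminal one with a single substituent. The forecaster thought the cyclopropyl ring would give little help because it would stand one carbon away from the forming double bond. With no acidifying group on C2, the oxide oxygen should still serve as a competent internal base. The forecaster concluded with a single figure for the barrier.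

At the transition state the proton should be in flight between C2 and O7. The carbon-hydrogen bond should be stretched past its normal length, and the oxygen-hydrogen bond should still be short of full contraction. C5-N6 should be elongated by then. The forecaster judged that a downhill step through a constrained ring would keep the transition state central, and it guessed a length for each of the two bonds to H2.

Now to the calculation, starting with the height of the step. Throughout, the level is ωB97M-V/def2-TZVP//B3LYP-D3(BJ)/def2-SVP in the gas phase, the energies are given in electronic energy and a barrier is counted from the minimum at the reactant end of the path, unless something else is named. The elimination has a barrier that comes to 26.1 kcal/mol in electronic energy above the minimum at the reactant end of the path at ωB97M-V/def2-TZVP//B3LYP-D3(BJ)/def2-SVP in the gas phase. The blind forecast of 25.0 kcal/mol for the barrier in electronic energy above the minimum at the reactant end of the path at ωB97M-V/def2-TZVP//B3LYP-D3(BJ)/def2-SVP in the gas phase lies 1.1 kcal/mol under the calculated value and counts as a hit. The step as a whole carries a -2.6 kcal/mol reaction energy in electronic energy between the minima at the two ends of the path at ωB97M-V/def2-TZVP//B3LYP-D3(BJ)/def2-SVP in the gas phase.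

Next comes the geometry, starting on the carbon side of the moving hydrogen. The optimised reactant has H2-C2 measuring 1.10 Å at the reactant end of the path. The saddle point has H2-C2 measuring 1.27 Å at the transition state. The forecast of 1.33 Å for H2-C2 is 0.06 Å longer than the calculated value and counts as a hit. On the oxygen side, the path ends with H2-O7 measuring 0.97 Å at the product end of the path. The saddle point there has H2-O7 measuring 1.34 Å at the transition state. The forecast of 1.28 Å for H2-O7 is 0.06 Å shorter than the calculated value and counts as a hit. The bond to nitrogen starts with C5-N6 measuring 1.61 Å at the reactant end of the path and reaches C5-N6 measuring 2.23 Å at the transition state. Around the C2-C5 axis the computed structure has an angle H2-C2-C5-N6 of 2° at the transition state.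

Lengths only go so far for a chemist, so the electrons come next. Here the charges are IAO charges and the bond orders are of Wiberg's kind, in the IAO basis, at B3LYP-D3(BJ)/def2-SVP. The oxygen O7 carries a charge of -0.70 e on O7 at the reactant end of the path and then a charge of -0.51 e on O7 at the transition state. The nitrogen N6 carries a charge of 0.27 e on N6 at the reactant end of the path and then a charge of 0.09 e on N6 at the transition state. The travelling H2 carries a charge of 0.17 e on H2 at the reactant end of the path and then a charge of 0.23 e on H2 at the transition state.

The bonds themselves complete the view of the saddle point, which has H2-O7 with a bond order of 0.35 and C2-C5 with a bond order of 1.29. The bond order of H2-C2 at the transition state, 0.55, is larger than that of C5-N6, 0.34. Counted as progress along the path, H2-O7 stands at 41% of its change in bond order at the transition state, and H2-C2 stands at 42% of its change in bond order. For the nitrogen side, C5-N6 stands at 59% of its change in bond order. At the transition state, C5-N6 is further along than H2-C2. On average the three forming and breaking bonds stand at 47% of their change in bond order at the transition state. As to where the saddle point sits on the path, the blind forecast that the transition state would be central holds: the saddle point is central.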